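Two structures define this case, and the groups on or next to the reacting atoms can be read directly from them: `CC/[N:5]=[C:2](\C)[CH-:8][N+:1]#[C:7]c1cccc(C#N)c1>>CC[n:5]1[c:2](C)[cH:8][n:1][c:7]1-c1cccc(C#N)c1`. The step drawn here, read from left to right, is a ring closure of a C-imidoyl nitrile ylide to an imidazole.

The reactant contains a chain of five atoms, in the drawn sequence N5, C2, C8, N1, C7. An ethyl group stands on N5, which is joined to C2 by a double bond. C2 bears a methyl group and is bonded to C8. C8 carries the formal negative charge, and its neighbour N1 carries the formal positive charge. Of the five chain atoms, C8 alone carries a hydrogen. N1 has two neighbours, C8 and C7, and is triply bonded to C7. C7 bears a phenyl ring, and that ring has a cyano group in the meta position relative to C7. The reactant therefore holds two carbon-nitrogen triple bonds, one in the chain and one in the cyano group.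

The two ends of the chain, N5 and C7, are the atoms that join. C7-N5 is the new bond, and it closes a five-membered ring. With the double bonds of the product drawn in localised form, C8-C2 rises to a double bond and C2-N5 drops to a single bond. C7-N1, triple in the reactant, is a double bond in the product. The product carries no formal charge.

Each barrier stands above the reactant at its lowest located minimum; one level serves throughout, B3LYP-D3(BJ)/def2-SVP, and the energies are electronic; every structure stays as optimised in the gas phase; a solvent model changes the energy alone. For this step a barrier of 1.7 kcal/mol in the gas phase stands beside one of 2.3 kcal/mol in a conductor-like polarizable continuum model of acetonitrile; that makes a shift of +0.6 kcal/mol. Looking at all 77 counted steps of this class, the barrier shifts by a median of +0.9 kcal/mol, in eight of ten steps by +0.5 kcal/mol to +1.3 kcal/mol; this step does not belong to those counted and lies within that span. If a further step of this class is in question, the class's rule gives that step's barrier in the conductor-like model of acetonitrile as the one in the gas phase plus 0.9 kcal/mol, plus or minus 0.4 kcal/mol, the span's greatest distance from the median; the margin is on the shift alone, not on how true the continuum model is. Worked through for this step, 1.7 kcal/mol plus 0.9 kcal/mol equals 2.6 kcal/mol; in the conductor-like model of acetonitrile the calculation finds 2.3 kcal/mol; the gap, 0.3 kcal/mol, lies inside the margin; with nothing added the gap would be 0.6 kcal/mol.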